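`C[N:2]=[N+:1]=[N-:7].C[C:3](C)=[CH:4]C1OCCO1`

Five atoms make up the ring in which the bonds change: the three nitrogens of the azide, N2, N1 and N7, and the two alkene carbons, C3 and C4. Take the 1,3-dioxolan-2-yl member as drawn: `C[N:2]=[N+:1]=[N-:7].C[C:3](C)=[CH:4]C1OCCO1>>C[N:2]1[N:1]=[N:7][C:3](C)(C)[C@@H:4]1C1OCCO1`. Two bonds form, N2-C4 and N7-C3, and a new ring closes. C4-C3 drops to a single bond, and N2-N1 drops to a single bond as well. Nothing leaves: every atom of both molecules ends up in the product.

All five members start from the same azide, `C[N:2]=[N+:1]=[N-:7]`, and the alkene has the same build each time. C3 carries two methyl groups, and C4 carries one hydrogen and the group that varies. That group sits directly on a reacting carbon, the one that takes up the methyl-bearing nitrogen N2.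

I sort the members by the atom that the group puts on C4. Two of them put an oxygen there: the isopropoxy alkene `CC(C)=COC(C)C` and the phenoxy alkene `CC(C)=COc1ccccc1`. The other three put a carbon there, and that carbon is different in each. In the cyclobutyl alkene `CC(C)=CC1CCC1` it belongs to a four-membered ring of carbons. In the 1,3-dioxolan-2-yl alkene `CC(C)=CC1OCCO1` it carries two oxygens. In the ethoxycarbonyl alkene `CCOC(=O)C=C(C)C` it is the carbonyl carbon of an ester.

Three things interest me when I choose a partner for an azide. How high is the barrier? Does the atom on C4 make a difference to it? And what else changes from one member to the next?

Energies are given in electronic energy at ωB97M-V/def2-TZVP//B3LYP-D3(BJ)/def2-SVP in the gas phase and a barrier is counted from the separated molecules, unless something else is named. I begin with a pair that takes one member from each group, a carbon on C4 and an oxygen on C4: the barrier in electronic energy above the separated molecules at ωB97M-V/def2-TZVP//B3LYP-D3(BJ)/def2-SVP in the gas phase for the 1,3-dioxolan-2-yl member, 19.7 kcal/mol, and that for the isopropoxy member, 19.7 kcal/mol, are about the same. The second pair is mixed in the same way, and here the barrier in electronic energy above the separated molecules at ωB97M-V/def2-TZVP//B3LYP-D3(BJ)/def2-SVP in the gas phase for the ethoxycarbonyl member, 20.0 kcal/mol, and that for the phenoxy member, 20.9 kcal/mol, are about the same. That leaves the cyclobutyl alkene, which comes in with a barrier of 20.7 kcal/mol in electronic energy above the separated molecules at ωB97M-V/def2-TZVP//B3LYP-D3(BJ)/def2-SVP in the gas phase for the cyclobutyl member. The series as a whole covers a range of 1.2 kcal/mol between the lowest and the highest value of the barrier in electronic energy above the separated molecules at ωB97M-V/def2-TZVP//B3LYP-D3(BJ)/def2-SVP in the gas phase in the series.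

Now for what the ring closure gives back. The two oxygen-bound members have a reaction energy of -35.0 kcal/mol in electronic energy between the separate, relaxed molecules of the two sides at ωB97M-V/def2-TZVP//B3LYP-D3(BJ)/def2-SVP in the gas phase for the isopropoxy member and a reaction energy of -35.5 kcal/mol in electronic energy between the separate, relaxed molecules of the two sides at ωB97M-V/def2-TZVP//B3LYP-D3(BJ)/def2-SVP in the gas phase for the phenoxy member. Among the carbon-bound members, the calculation puts down a reaction energy of -34.7 kcal/mol in electronic energy between the separate, relaxed molecules of the two sides at ωB97M-V/def2-TZVP//B3LYP-D3(BJ)/def2-SVP in the gas phase for the cyclobutyl member and a reaction energy of -36.3 kcal/mol in electronic energy between the separate, relaxed molecules of the two sides at ωB97M-V/def2-TZVP//B3LYP-D3(BJ)/def2-SVP in the gas phase for the 1,3-dioxolan-2-yl member. The alkene with the ester on C4 comes to a reaction energy of -30.7 kcal/mol in electronic energy between the separate, relaxed molecules of the two sides at ωB97M-V/def2-TZVP//B3LYP-D3(BJ)/def2-SVP in the gas phase for the ethoxycarbonyl member.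

The next thing to look at is the transition state itself, where the two new bonds are still being made. Bond orders are Wiberg bond orders in the IAO basis, at B3LYP-D3(BJ)/def2-SVP. How far along the path does it stand? In this reaction, the transition state is early in all five members.

How evenly do the two new bonds grow? A synchronicity value answers that for each member, and here they stand in rising order of the synchronicity at the transition state: the isopropoxy member, 0.74; the phenoxy member, 0.81; the ethoxycarbonyl member, 0.89, and the cyclobutyl member, 0.91, and the 1,3-dioxolan-2-yl member, 0.94, about the same.

Take the isopropoxy member on its own, with an oxygen on the carbon that meets N2. At the transition state of the isopropoxy member, N2-C4 is less advanced than N7-C3. In numbers, N7-C3 has made 45% of its change in bond order at the transition state of the isopropoxy member, and N2-C4 has made 26% of its change in bond order.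

Last comes a plain distance, the kind of thing I can picture on a model. How long is N7-C3 at the transition state? The oxygen-bound pair have an N7-C3 distance of 2.01 Å and an N7-C3 distance of 2.04 Å at the transition state of the phenoxy member. The carbon-bound three have an N7-C3 distance of 2.12 Å at the transition state of the cyclobutyl member, an N7-C3 distance of 2.05 Å at the transition state of the ethoxycarbonyl member and an N7-C3 distance of 2.14 Å at the transition state of the 1,3-dioxolan-2-yl member.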